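Look first at what sits on the reacting atoms. In the five-membered ring of `Cl[c:8]1[cH:5][cH:4][cH:3]o1`, C8 carries the chlorine and the ring oxygen, while C3 carries a hydrogen and that same ring oxygen. In `COC(=O)C[CH:6]=[O:1]`, the aldehyde carbon C6 carries a hydrogen and a methylene group, and the methylene leads on to the ester group.

Now write the step out: `Cl[c:8]1o[cH:3][cH:4][cH:5]1.COC(=O)C[CH:6]=[O:1]>>COC(=O)C[C@H:6]1[C@@H:3]2O[C@@:8](Cl)([CH:5]=[CH:4]2)[O:1]1`. What has to change? Two bonds form, C3-C6 and C8-O1. C6-O1, C3-C4 and C5-C8 drop to single bonds, and C4-C5 rises to a double bond. The old ring oxygen ends up bridging C3 and C8.

The step drawn here, read from left to right, is a hetero-Diels-Alder reaction of a diene with a heterodienophile.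

The reacting atoms form a ring of six atoms at the transition state, and its shape is endo.

What would you expect from the structures alone? The forecaster reasoned that the ring would pay a price for giving up its special stabilisation. It reasoned that the carbon-oxygen double bond would offer a weak driving force, because that bond should be strong against the new single bonds. The forecaster thought that a carbon bearing two oxygens and a compact cage would offset these costs, but it was mistaken about the cage, whose strain adds to them. The forecaster concluded that the barrier would carry those costs and that the products should lie a little below the reactants.

So how high does the saddle point lie? The level is ωB97M-V/def2-TZVP//B3LYP-D3(BJ)/def2-SVP in the gas phase, the energies are given in electronic energy and a barrier is counted from the separated molecules, unless something else is named. The calculation gives a 21.6 kcal/mol barrier above the separated molecules, in electronic energy at ωB97M-V/def2-TZVP//B3LYP-D3(BJ)/def2-SVP in the gas phase. On that climb, the blind forecast of 29.0 kcal/mol for the barrier in electronic energy above the separated molecules at ωB97M-V/def2-TZVP//B3LYP-D3(BJ)/def2-SVP in the gas phase lies 7.4 kcal/mol over the calculated value.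

What do other levels make of the same structures? Level after level on the same structures (the saddle point and the minima on both sides, from B3LYP-D3(BJ)/def2-SVP), the barrier in electronic energy above the separated molecules in the gas phase reads 19.9 kcal/mol at B3LYP-D3(BJ)/def2-SVP, 19.7 kcal/mol at M06-2X/6-31G(d), 23.3 kcal/mol at M06-2X/def2-TZVP, 21.8 kcal/mol at ωB97X-D/def2-SVP and 21.6 kcal/mol at ωB97M-V/def2-TZVP. How far does each one move the number? With B3LYP-D3(BJ)/def2-SVP as the reference, M06-2X/6-31G(d)//B3LYP-D3(BJ)/def2-SVP moves the barrier, counted from the separated molecules, by no more than 0.2 kcal/mol, in electronic energy in the gas phase: the two values count as about the same. The second comparison runs the same way: with B3LYP-D3(BJ)/def2-SVP as the reference, M06-2X/def2-TZVP//B3LYP-D3(BJ)/def2-SVP gives a barrier, counted from the separated molecules, that is 3.4 kcal/mol higher, in electronic energy in the gas phase. And the third: with B3LYP-D3(BJ)/def2-SVP as the reference, ωB97X-D/def2-SVP//B3LYP-D3(BJ)/def2-SVP gives a barrier, counted from the separated molecules, that is 1.9 kcal/mol higher, in electronic energy in the gas phase.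

Does a surrounding medium move the barrier? At B3LYP-D3(BJ)/def2-SVP, in electronic energy, a conductor-like polarizable continuum model of acetonitrile in place of the gas phase moves the barrier, counted from the separated molecules, by 0.5 kcal/mol: the two values count as about the same. The other model of that medium comes next: at B3LYP-D3(BJ)/def2-SVP, in electronic energy, the SMD (solvation model based on density) continuum model of acetonitrile in place of the gas phase moves the barrier, counted from the separated molecules, by 0.2 kcal/mol: the two values count as about the same. Now switch the medium: at B3LYP-D3(BJ)/def2-SVP, in electronic energy, a conductor-like polarizable continuum model of toluene in place of the gas phase moves the barrier, counted from the separated molecules, by 0.3 kcal/mol: the two values count as about the same. And its second model: at B3LYP-D3(BJ)/def2-SVP, in electronic energy, the SMD (solvation model based on density) continuum model of toluene in place of the gas phase moves the barrier, counted from the separated molecules, by 0.4 kcal/mol: the two values count as about the same.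

Where does the step lead? The calculation arrives at a reaction energy that comes to -3.4 kcal/mol between the separate, relaxed molecules of the two sides, in electronic energy at ωB97M-V/def2-TZVP//B3LYP-D3(BJ)/def2-SVP in the gas phase. The blind forecast of -2.0 kcal/mol for the reaction energy in electronic energy between the separate, relaxed molecules of the two sides at ωB97M-V/def2-TZVP//B3LYP-D3(BJ)/def2-SVP in the gas phase lies 1.4 kcal/mol over the calculated value and counts as a hit. The path itself shows a reaction energy that comes to 1.8 kcal/mol between the minima at the two ends of the path, in electronic energy at ωB97M-V/def2-TZVP//B3LYP-D3(BJ)/def2-SVP in the gas phase. The geometry's functional gives a reaction energy that comes to 8.5 kcal/mol between the minima at the two ends of the path, in electronic energy at B3LYP-D3(BJ)/def2-SVP in the gas phase.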